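At the reactant end of the path every bond still stands as drawn on the left of `C[C@H:7]1[O:6][CH:5]=[C:2]1Cl>>C/[CH:7]=[C:2](\Cl)[CH:5]=[O:6]`. The step drawn here, read from left to right, is a four-electron ring opening of a 2H-oxete.

The left-hand structure, `C[C@H:7]1[O:6][CH:5]=[C:2]1Cl`, is a four-membered ring of three carbon atoms and one oxygen atom. Going round the ring, C7 is bonded to O6, O6 to C5, C5 to C2, and C2 back to C7. The one double bond of the ring joins C5 and C2, and the carbon-oxygen bonds O6-C7 and O6-C5 are both drawn as single bonds. The groups on the ring are few. C7 is a saturated carbon that bears a methyl group and a hydrogen atom, and it is the stereocentre of the molecule. C5 bears a hydrogen atom. C2 bears a chlorine atom and no hydrogen. O6 bears nothing beyond its two ring bonds.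

The right-hand structure, `C/[CH:7]=[C:2](\Cl)[CH:5]=[O:6]`, is an open chain that runs from C7 through C2 and C5 to O6. It contains the same atoms as the reactant, and it is an aldehyde: C5 carries the hydrogen atom and a double bond to O6. C2 now stands between the aldehyde carbon and C7, still with its chlorine atom, and C7 still carries its methyl group and hydrogen atom. The stereocentre at C7 is gone, for C7 is now a carbon of a double bond.

Reading one structure against the other gives the changes in the step. O6-C7 breaks, and this opens the ring. O6-C5 rises to a double bond. C2-C7 rises to a double bond. C5-C2 drops to a single bond. No new connection between atoms appears, and the bonds to the methyl group, the chlorine atom and the hydrogen atoms stay as drawn. The methyl group thus sits on one end of the breaking bond, and the chlorine atom sits on C2, the carbon next to that end.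

Energies are electronic, at B3LYP-D3(BJ)/def2-SVP in the gas phase, counted from the minimum at the reactant end of the path; how far a bond has come means the share made of its change in Wiberg bond order between the path's two ends. This step's barrier is 23.3 kcal/mol and its reaction energy -30.4 kcal/mol. The saddle point in numbers: O6-C7 1.98 Å (bond order 0.53). The 209 steps of its class, computed alike, have a median of 48% for how far the breaking bond has come at the saddle point, and eight of ten lie between 45% and 57%; here it is 45%: this step lies at the lower edge of that span, within a point of its end. Cut in two at their median reaction energy, -27.6 kcal/mol, these steps part so: the more downhill half has its saddle points at a median of 48%, the other half at 50%: 2 points apart, the more downhill half the less far along, but step by step the tie is weak (a correlation of +0.23 between reaction energy and progress; under +0.50): in this class the two halves do not part clearly; this step is of the more downhill half. Three classes computed alike, in the order of their median reaction energies, each with that median and with the median of how far the bonds have come at its saddle points: a Diels-Alder reaction, 3,848 steps: -34.9 kcal/mol, 35%; this step's class, 209 steps: -27.6 kcal/mol, 48%; a loss of dihydrogen from a five-membered ring (a 1,4-elimination across the ring), 128 steps: +10.1 kcal/mol, 47%. Eight of ten or more of the steps of this step's class keep within 9 points of its median; allow for as much on a next step of the class.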